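`C[C:8]1([CH:4](O)[CH3:9])[N:5]=[N:6]1`

Five atoms form the ring in which the bonds change at the saddle point: N6, H9, C9, C4 and C8. The starting material is `C[C:8]1([CH:4](O)[CH3:9])[N:5]=[N:6]1`, a three-membered ring of C8, N5 and N6 with a double bond between the two nitrogens. C8 carries a methyl group and the side chain, whose carbon C4 bears the hydroxyl group and the methyl carbon C9. H9 is one of the hydrogens on C9.

Read around that ring, the changes are easy to list. N6-H9 forms. C9-H9 breaks. C8-C4 breaks, and the molecule falls into two parts. C4-C9 rises to a double bond, which gives the enol `[CH2:9]=[CH:4]O`. In the small ring, C8-N5 rises to a double bond and N5-N6 drops to a single bond, which leaves `C[C:8]1=[N:5][NH:6]1` with the former H9 on N6. The whole step is `C[C:8]1([CH:4](O)[CH3:9])[N:5]=[N:6]1>>C[C:8]1=[N:5][NH:6]1.O[CH:4]=[CH2:9]`.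

For somebody who wants to use such a result, the structures leave several things open. How high is the barrier for handing H9 across while the carbon-carbon link to the side chain is cut? How much does that number depend on the level at which the energy is evaluated? How do the reaction energies come out at each level? The saddle point and the minima on both sides of it were optimised at B3LYP-D3(BJ)/def2-SVP, and every other level is a single point on those geometries.

A word on conventions comes before any energy: unless something else is named, an energy here is an electronic energy at B3LYP-D3(BJ)/def2-SVP in the gas phase, and a barrier is counted from the minimum at the reactant end of the path.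

For the climb from the starting material to the saddle point, the calculation gives a 65.9 kcal/mol barrier in electronic energy above the minimum at the reactant end of the path at B3LYP-D3(BJ)/def2-SVP in the gas phase. Leaving out the dispersion correction, the calculation gives a 66.5 kcal/mol barrier in electronic energy above the minimum at the reactant end of the path at B3LYP/def2-SVP//B3LYP-D3(BJ)/def2-SVP in the gas phase. The next level in the series yields a 73.7 kcal/mol barrier in electronic energy above the minimum at the reactant end of the path at M06-2X/def2-TZVP//B3LYP-D3(BJ)/def2-SVP in the gas phase. The remaining one yields a 74.8 kcal/mol barrier in electronic energy above the minimum at the reactant end of the path at ωB97M-V/def2-TZVP//B3LYP-D3(BJ)/def2-SVP in the gas phase.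

Now the energy of the two fragments against the starting material. The geometry's own level gives a reaction energy in electronic energy between the minima at the two ends of the path at B3LYP-D3(BJ)/def2-SVP in the gas phase that comes to 33.3 kcal/mol. Next in the same order of levels the calculation gives a reaction energy in electronic energy between the minima at the two ends of the path at B3LYP/def2-SVP//B3LYP-D3(BJ)/def2-SVP in the gas phase that comes to 30.7 kcal/mol. Then comes a reaction energy in electronic energy between the minima at the two ends of the path at M06-2X/def2-TZVP//B3LYP-D3(BJ)/def2-SVP in the gas phase that comes to 36.4 kcal/mol. The series closes with a reaction energy in electronic energy between the minima at the two ends of the path at ωB97M-V/def2-TZVP//B3LYP-D3(BJ)/def2-SVP in the gas phase that comes to 35.5 kcal/mol.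

What remains is how the barrier moves against the geometry's own level. As the calculation has it, at B3LYP-D3(BJ)/def2-SVP, in electronic energy, the D3(BJ) dispersion term moves the barrier, counted from the minimum at the reactant end of the path, by 0.6 kcal/mol, which counts as about the same. According to the calculation, in electronic energy in the gas phase, the change from B3LYP-D3(BJ)/def2-SVP to M06-2X/def2-TZVP//B3LYP-D3(BJ)/def2-SVP raises the barrier, counted from the minimum at the reactant end of the path, by 7.9 kcal/mol. Likewise by the calculation, in electronic energy in the gas phase, the change from B3LYP-D3(BJ)/def2-SVP to ωB97M-V/def2-TZVP//B3LYP-D3(BJ)/def2-SVP raises the barrier, counted from the minimum at the reactant end of the path, by 9.0 kcal/mol.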